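The forecaster's first look went to the two ends of the reaction. They are drawn as `C/[C:2](N)=[CH:6]/[C@@:7](C)(N)[CH:4]=O>>C[C@@:2](N)([CH:4]=O)/[CH:6]=[C:7](/C)N`. The forecaster reasoned that a formyl group was migrating along a three-carbon allylic frame in a degenerate shift.

The drawing fixes the bookkeeping. The frame consists of C2, C6 and C7, and C6 carries one hydrogen. On the left, C7 bears a methyl group, an amino group and the formyl carbon C4, while C2 bears a methyl group and an amino group and is double-bonded to C6. On the right, C4 is attached to C2, and the double bond lies between C6 and C7. The formyl carbon keeps its oxygen and its hydrogen on both sides. C2-C4 forms and C7-C4 breaks, while C7-C6 rises to a double bond and C2-C6 drops to a single bond.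

The forecaster reasoned that reactant and product were the same compound in constitution, since C2 and C7 each bear one methyl group and one amino group. It concluded that the path would be mirror-symmetric about its saddle point. That symmetry should place C4 above the middle of the allylic unit, bound equally to C2 and C7. The transition state was therefore expected to be central. The forecaster pictured loose partial bonds around the bridging carbon. It guessed one common length for C2-C4 and C7-C4.

The cost was expected to come from two opposing sets of effects. The forecaster thought that the amino groups would push electron density into the allylic unit. It expected the carbonyl on C4 to accept density, and that this would stabilise the bridged structure further. The forecaster pictured the carbon-oxygen pi system of the formyl group overlapping with the allylic pi system while C4 bridged the termini. These effects should make the shift cheaper than an unsubstituted alkyl shift. The forecaster argued that a full carbon-carbon single bond would still have to break with only a partial bond in compensation. It assumed that the aldehyde would also have to give up its preferred geometry in order to bridge, though it mistook that geometry for a staggered one: an aldehyde's C=O normally eclipses a bond on the neighbouring carbon. The forecaster judged that this balance would fix the barrier at one definite figure.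

The calculation locates a saddle point with a single imaginary frequency of 189i cm-1. The drawn single bonds to the migrating carbon appear as a C7-C4 distance of 1.53 Å at the reactant end of the path and a C2-C4 distance of 1.53 Å at the product end of the path. What happens to them between these two ends? The forming bond shows a C2-C4 distance of 2.18 Å at the transition state. The forecast of 2.15 Å for C2-C4 is 0.03 Å shorter than the calculated value and counts as a hit. The breaking bond shows a C7-C4 distance of 2.25 Å. The forecast of 2.15 Å for C7-C4 is 0.10 Å shorter than the calculated value and counts as a hit.

Distances alone leave open how far each bond has come, and the next question concerns the look of the saddle point. Here charges are IAO charges and bond orders are Wiberg bond orders in the IAO basis, at B3LYP-D3(BJ)/def2-SVP. The optimised structure has C2-C4 with a bond order of 0.27 at the transition state and C7-C4 with a bond order of 0.26. Along the carbon frame the values are C7-C6 with a bond order of 1.10 and C2-C6 with a bond order of 1.03. C2-C4 has made 27% of its change in bond order, and C7-C4 has made 74% of its change in bond order. The two forming and breaking bonds have made 51% of their change in bond order on average. The blind forecast that the transition state would be central holds: the transition state is central. At the transition state, C2-C4 is less advanced than C7-C4, and the path runs in one stage. Of the stretching of the two forming and breaking bonds in the imaginary mode, C2-C4 makes up 61%. Of the stretching of the two forming and breaking bonds in the imaginary mode, C7-C4 makes up 39%.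

The charges on the three carbons complete the description. The migrating carbon appears as C4 with a charge of 0.26 e at the reactant end of the path and as C4 with a charge of 0.12 e at the transition state. The atom it leaves appears as C7 with a charge of 0.09 e at the reactant end of the path and as C7 with a charge of 0.07 e at the transition state. The atom that receives it appears as C2 with a charge of 0.15 e at the reactant end of the path and as C2 with a charge of 0.11 e at the transition state.

Now the energies. Unless something else is named, an energy here is an electronic energy at ωB97M-V/def2-TZVP on geometries from B3LYP-D3(BJ)/def2-SVP in the gas phase, and a barrier is counted from the minimum at the reactant end of the path. The shift comes with a 1.0 kcal/mol reaction energy in electronic energy between the minima at the two ends of the path at ωB97M-V/def2-TZVP//B3LYP-D3(BJ)/def2-SVP in the gas phase. The climb to the saddle point remains. On the geometries optimised at B3LYP-D3(BJ)/def2-SVP, the saddle point's and those of the minima on both sides, the barrier in electronic energy above the minimum at the reactant end of the path in the gas phase comes to 53.4 kcal/mol at B3LYP-D3(BJ)/def2-SVP, 60.6 kcal/mol at M06-2X/def2-TZVP and 63.1 kcal/mol at ωB97M-V/def2-TZVP. The blind forecast of 33.0 kcal/mol for the barrier in electronic energy above the minimum at the reactant end of the path at ωB97M-V/def2-TZVP//B3LYP-D3(BJ)/def2-SVP in the gas phase lies 30.1 kcal/mol under the calculated value.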